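Which bonds between labelled atoms have to be made, and which have to give up bond order, in `CC(=O)[N-:1]/[N+:8](C)=[N:9]/C.c1cc([C:2]#[CH:4])co1>>CC(=O)[N:1]1[N:8](C)[N:9](C)[C:2](c2ccoc2)=[CH:4]1`? As drawn, from left to right, this step is a 1,3-dipolar cycloaddition of an azimine to an alkyne. Two bonds form, N9-C2 and N1-C4. N9-N8 drops to a single bond, and C2-C4 goes from a triple bond to a double bond. Now, what are the two molecules? The azimine on the left is an open chain of three nitrogens, N1, N8 and N9. What does each of them carry? N1 has the formal negative charge and bears an acetyl group. N8, in the middle, has the formal positive charge and bears a methyl group. N9 is doubly bonded to N8 and bears a methyl group of its own. The alkyne is an ethynylfuran. Its furan ring has five atoms, four carbons and one oxygen, and C2 is attached to a ring carbon one atom removed from that oxygen. C4 is the end of the triple bond and carries one hydrogen. Which end meets which? You join N9, with its methyl group, to C2, the carbon with the furan on it, and you join N1, with its acetyl group, to C4, the carbon with the hydrogen. At the saddle point the reacting atoms N1, N8, N9, C2 and C4 form a ring of five atoms. And what is new in the product? You now have a ring of five atoms, three nitrogens and two carbons, and it is drawn neutral at every atom. N1 bears the acetyl group, N8 and N9 each bear a methyl group, C2 bears the furan ring and C4 bears the hydrogen. Gas phase, electronic energies, barriers from the separated molecules; the geometries come from B3LYP-D3(BJ)/def2-SVP. From B3LYP/def2-SVP to B3LYP-D3(BJ)/def2-SVP this step's barrier goes from 15.7 kcal/mol to 6.6 kcal/mol: by -9.1 kcal/mol. Of its class 255 steps are computed alike: for them that move has a median of -8.8 kcal/mol, and eight of ten lie between -10.2 kcal/mol and -7.4 kcal/mol: this step lies inside that span. For a next step of this class computed alike: add the class's median to the barrier at B3LYP/def2-SVP and allow for 1.4 kcal/mol: so near the sum came to the barrier at B3LYP-D3(BJ)/def2-SVP in eight of ten or more of these steps. Tried on this step: 6.9 kcal/mol expected, 6.6 kcal/mol found at B3LYP-D3(BJ)/def2-SVP: off by 0.3 kcal/mol, inside the allowance.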